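Notes on this step, from the drawing. In `C/[N+:4]([CH2-:5])=[CH:3]/[C:1](C)=[O:7]`, C3 carries one hydrogen and a carbonyl group, with C1 as the carbonyl carbon, O7 as its oxygen and a methyl group on C1. C3 is double-bonded to N4, which carries a methyl group and the formal plus charge. Next to N4 sits C5, a methylene end with the formal minus charge. In `CC[C:8]#[CH:10]`, C8 carries an ethyl group and C10 is the terminal carbon with its hydrogen.

The whole step as drawn: `C/[N+:4]([CH2-:5])=[CH:3]/[C:1](C)=[O:7].CC[C:8]#[CH:10]>>CC[C:8]1=[CH:10][CH2:5][N:4](C)[C@@H:3]1[C:1](C)=[O:7]`. C3-C8 forms and C5-C10 forms, the double bond C3-N4 ends as a single bond, and the triple bond C8-C10 ends as a double bond. The product `CCC1=CCN(C)[C@@H]1C(C)=O` holds a five-membered ring with one nitrogen in it. As drawn, from left to right, this step is a 1,3-dipolar cycloaddition of an azomethine ylide to an alkyne.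

The saddle point and the minima on both sides were optimised at B3LYP-D3(BJ)/def2-SVP, and every other level here is a single point on those geometries. The transition state is s-cis: the carbonyl group on C3 has its oxygen on the same side of its bond to C3 as the double bond C3-N4.

What height does the saddle point have above the separated molecules? What do the other two levels give for these same structures, and how far do their numbers differ?

The level is B3LYP-D3(BJ)/def2-SVP in the gas phase and the energies are given in electronic energy, unless something else is named; a barrier is counted from the separated molecules. The step has a barrier of 3.6 kcal/mol at B3LYP-D3(BJ)/def2-SVP in the gas phase, in electronic energy, above the separated molecules. From one side of the step to the other, the calculation finds a -69.4 kcal/mol reaction energy at B3LYP-D3(BJ)/def2-SVP in the gas phase, in electronic energy, between the separate, relaxed molecules of the two sides.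

Now the first single-point level. Here the step has a barrier of 7.7 kcal/mol at M06-2X/def2-TZVP//B3LYP-D3(BJ)/def2-SVP in the gas phase, in electronic energy, above the separated molecules. The two sides of the step are separated by a -66.5 kcal/mol reaction energy at M06-2X/def2-TZVP//B3LYP-D3(BJ)/def2-SVP in the gas phase, in electronic energy, between the separate, relaxed molecules of the two sides. In electronic energy in the gas phase, the change from B3LYP-D3(BJ)/def2-SVP to M06-2X/def2-TZVP//B3LYP-D3(BJ)/def2-SVP raises the barrier, counted from the separated molecules, by 4.1 kcal/mol.

Then the second single-point level. The same saddle point comes out with a barrier of 7.4 kcal/mol at ωB97X-D/6-311+G(d,p)//B3LYP-D3(BJ)/def2-SVP in the gas phase, in electronic energy, above the separated molecules. For the two sides, the calculation has a -72.1 kcal/mol reaction energy at ωB97X-D/6-311+G(d,p)//B3LYP-D3(BJ)/def2-SVP in the gas phase, in electronic energy, between the separate, relaxed molecules of the two sides. In electronic energy in the gas phase, the change from B3LYP-D3(BJ)/def2-SVP to ωB97X-D/6-311+G(d,p)//B3LYP-D3(BJ)/def2-SVP raises the barrier, counted from the separated molecules, by 3.8 kcal/mol.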